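What happens to the bonds in `O=[C:7]1[CH2:8][C@@:4](c2cccnc2)(C(F)(F)F)[O:1]1>>O=[C:7]=[CH2:8].FC(F)(F)[C:4](c1cccnc1)=[O:1]`?

Two bonds have to break, C8-C4 and O1-C7, and the bonds C8-C7 and C4-O1 each rise to a double bond.

The step drawn here, read from left to right, is a [2+2] cycloreversion of a beta-lactone to a ketene and a carbonyl compound.

Start with the reactant, `O=[C:7]1[CH2:8][C@@:4](c2cccnc2)(C(F)(F)F)[O:1]1`, which holds a ring of four atoms. It is a cyclic ester: C7 is the ring's carbonyl carbon, with an oxygen outside the ring attached to it by a double bond, and O1 is the ester oxygen, which links C7 to C4. C8 is a methylene carbon with two hydrogens, lying between C7 and C4. C4 carries four different partners: O1, C8, a trifluoromethyl group and a pyridine ring. That pyridine ring is attached through a carbon two bonds away from its nitrogen. The drawing gives C4 a defined configuration, which makes it a stereocentre.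

Now look at how the ring divides. C7 and C8 end up in one molecule, and C4 and O1 end up in the other. The first product, `[CH2:8]=[C:7]=O`, is ketene itself. Its central carbon C7 has two double bonds, one to the methylene end C8 and one to the oxygen that it carried in the ring. The second product, `[O:1]=[C:4](c1cccnc1)C(F)(F)F`, is a ketone in which O1 is the carbonyl oxygen on C4. With three partners, C4 is no longer a stereocentre in this molecule.

Electronic energies in the gas phase are used throughout; the geometries come from B3LYP-D3(BJ)/def2-SVP and stay the same at both levels; each reaction energy is taken between the separate, relaxed molecules of the two sides.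

This step's reaction energy is 31.2 kcal/mol at B3LYP-D3(BJ)/def2-SVP and 32.3 kcal/mol at ωB97M-V/def2-TZVP: the reaction energy shifts by +1.1 kcal/mol.

Over 167 counted steps of this class, the shift has a median of +1.3 kcal/mol, eight of ten from 0.0 kcal/mol to +1.8 kcal/mol; this step is among those counted and lies inside that span.

For a further step in this class, the estimate of the reaction energy at ωB97M-V/def2-TZVP is the value at B3LYP-D3(BJ)/def2-SVP plus 1.3 kcal/mol; the margin is 1.3 kcal/mol, that span's farthest reach from its median; the margin is on the shift between the two levels alone, not on how accurate either level is.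

This step by the rule: 31.2 kcal/mol plus 1.3 kcal/mol comes to 32.5 kcal/mol; the calculation at ωB97M-V/def2-TZVP has 32.3 kcal/mol; 0.2 kcal/mol apart, inside the margin.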